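`N[C:3](C/[CH:5]=[CH:7]/O)=[O:9]`

Two bonds have to be made in this case: C3-C5 forms and C7-O9 forms. Two double bonds give way in the drawing: C7-C5 drops to a single bond, and C3-O9 drops to a single bond. The starting material is `N[C:3](C/[CH:5]=[CH:7]/O)=[O:9]`, an open chain in which the amide carbon C3 and the alkene carbon C5 are separated by one methylene group, and in which C7 carries a hydroxyl group. The product is `N[C@:3]12C[C@H:5]1[C@H:7](O)[O:9]2`. As drawn, it is bicyclic: a three-membered carbon ring made of C3, the methylene carbon and C5, and a four-membered ring of C3, C5, C7 and O9, the two rings sharing one edge. In the calculation the reacting atoms form a ring of four atoms at the transition state.

The drawings alone leave several matters open. Where do the atoms of the two new bonds stand at the beginning of the stretch in which the bonds change, and what is the energy there? Where on that stretch does the transition state lie? Which of the two new bonds has come further at that point? How high is the barrier?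

Two conventions are needed for what comes next. For bonding, the charges are IAO charges and the bond orders are of Wiberg's kind, in the IAO basis. For energetics, energies are given in electronic energy at B3LYP-D3(BJ)/def2-SVP in the gas phase, unless something else is named, and a barrier is counted from the minimum at the reactant end of the path.

The place to begin is the reactant end of the stretch, and the things to look at there are the two contacts that are to become bonds. The computed path shows that at 1% of the stretch of the path in which the bonds change the electronic energy at B3LYP-D3(BJ)/def2-SVP in the gas phase is 30.8 kcal/mol above the minimum at the reactant end of the path, with C3-C5 at 2.31 Å (bond order 0.02), C7-O9 at 2.17 Å (0.09).

The next thing to look for is the top of the profile, again with attention to the same two contacts and their bond orders. According to the calculation, the transition state comes at 54% of the stretch of the path in which the bonds change. In the optimised saddle-point structure, at 54% of the stretch of the path in which the bonds change the electronic energy at B3LYP-D3(BJ)/def2-SVP in the gas phase is 62.6 kcal/mol above the minimum at the reactant end of the path, with C3-C5 at 2.08 Å (bond order 0.38), C7-O9 at 1.57 Å (0.70).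

How do the two new bonds compare there? On this the computed bond orders are explicit: C7-O9 is further along than C3-C5 at the transition state. As to the character of the saddle point, judged by how far the bond changes have come, the transition state is central. Does the profile show any division into separate episodes? The analysis of the bond orders finds that along the path the bonds change in one stage.

What remains is the height of the climb, which is given for the geometry's own level and for a second treatment on the same geometries. The path itself yields a barrier in electronic energy above the minimum at the reactant end of the path at B3LYP-D3(BJ)/def2-SVP in the gas phase that comes to 62.6 kcal/mol. The single-point refinement returns a barrier in electronic energy above the minimum at the reactant end of the path at ωB97M-V/def2-TZVP//B3LYP-D3(BJ)/def2-SVP in the gas phase that comes to 61.4 kcal/mol.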